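Which groups sit on the reacting atoms of `c1ccccc1/C=C1/C(c2c([c:1]c3oc4cc(O)c(cc4c3c2O1)O)OC[CH:3]=[CH2:9])=O>>c1cc(ccc1)/C=C1\Oc2c(c3[c:1](c4oc5c(cc(O)c(O)c5)c24)[C@H:3](CO3)[CH2:9])C1=O`? C1 is a ring carbon with no substituent, and it is the site of the radical. One neighbour of C1 carries the oxygen of the allyl ether, and the other carries the oxygen of the fused furan ring. C3 is the inner alkene carbon, bound to the methylene group next to that ether oxygen, and C9 is the terminal methylene carbon. The change drawn is an attack of an aryl radical on an allyl group that closes a five-membered ring. C3-C1 forms, and no bond is drawn as breaking. C9-C3 drops to a single bond, and the product shows the radical on C9.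

What has to be known here? How close are C1 and C3 in the transition state, and how far has the alkene bond stretched there? The computed geometry shows C3-C1 measuring 2.34 Å in the transition structure and a C9-C3 distance of 1.34 Å in the transition structure. What do these lengths stand against? The calculation places a C3-C1 distance of 1.52 Å at the product end and a C9-C3 distance of 1.48 Å at the path's end. On the other side stands a C9-C3 distance of 1.32 Å at the reactant end of the path.

How large is the barrier, and where does the step finish? For the energies, the measure is gas-phase electronic energy, from the path's first minimum. Energies and geometries come from a neural network potential, OrbMol v2. This step has a barrier of 1.6 kcal/mol. Its balance is a reaction energy of -35.5 kcal/mol between the two end minima. The barrier comes from a single starting conformer. The potential was trained to match ωB97M-V with def2-TZVPD.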